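In `C[C:3]#[CH:2].C1CO[BH:8]O1>>C/[CH:3]=[CH:2]/[B:8]1OCCO1`, the bonds to be made are C2-B8 and C3-H8, and the bond to be broken is B8-H8. C2 is the terminal carbon of the triple bond and carries one hydrogen, while C3 carries the methyl group. The borane is a ring of five atoms: one boron, two oxygens and two carbons. Its boron atom, B8, holds H8 as its one substituent outside that ring. H8 leaves boron and ends on C3, and boron ends on C2. The link C2-C3, drawn triple in the reactant, is drawn double in the product, with the methyl group and the former H8 on C3 and the boron ring and a hydrogen on C2. As drawn, from left to right, this step is a hydroboration of an alkyne by a free monomeric borane, boron and hydrogen adding to one side over four centres.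

The saddle point of this change and the minima on both sides were optimised at B3LYP-D3(BJ)/def2-SVP in gas phase, and every other level named below is a single point on those structures. How high does the saddle point stand? How far does that number differ from level to level, and what do the same levels give for the reaction energy? As a convention, unless something else is named, an energy here is an electronic energy at B3LYP-D3(BJ)/def2-SVP in the gas phase and a barrier is counted from the separated molecules. For the optimised saddle point the calculation gives a barrier that comes to 31.7 kcal/mol in electronic energy above the separated molecules at B3LYP-D3(BJ)/def2-SVP in the gas phase. A first single point yields a barrier that comes to 29.1 kcal/mol in electronic energy above the separated molecules at PBE0-D3(BJ)/def2-TZVP//B3LYP-D3(BJ)/def2-SVP in the gas phase. A second single point yields a barrier that comes to 33.6 kcal/mol in electronic energy above the separated molecules at ωB97M-V/def2-TZVP//B3LYP-D3(BJ)/def2-SVP in the gas phase. A third brings a barrier that comes to 30.3 kcal/mol in electronic energy above the separated molecules at ωB97X-D/def2-SVP//B3LYP-D3(BJ)/def2-SVP in the gas phase. A fourth brings a barrier that comes to 33.9 kcal/mol in electronic energy above the separated molecules at ωB97X-D/6-311+G(d,p)//B3LYP-D3(BJ)/def2-SVP in the gas phase.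

The two ends of the path come next. The optimised minima carry a -52.0 kcal/mol reaction energy in electronic energy between the separate, relaxed molecules of the two sides at B3LYP-D3(BJ)/def2-SVP in the gas phase. The first single point assigns the step a -52.5 kcal/mol reaction energy in electronic energy between the separate, relaxed molecules of the two sides at PBE0-D3(BJ)/def2-TZVP//B3LYP-D3(BJ)/def2-SVP in the gas phase. The second assigns it a -48.4 kcal/mol reaction energy in electronic energy between the separate, relaxed molecules of the two sides at ωB97M-V/def2-TZVP//B3LYP-D3(BJ)/def2-SVP in the gas phase. The third comes to a -53.4 kcal/mol reaction energy in electronic energy between the separate, relaxed molecules of the two sides at ωB97X-D/def2-SVP//B3LYP-D3(BJ)/def2-SVP in the gas phase. The fourth comes to a -50.0 kcal/mol reaction energy in electronic energy between the separate, relaxed molecules of the two sides at ωB97X-D/6-311+G(d,p)//B3LYP-D3(BJ)/def2-SVP in the gas phase.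

What remains is the distance of each barrier from the value at the level of the optimisation, taken in the same sequence. For the first single point, from B3LYP-D3(BJ)/def2-SVP to PBE0-D3(BJ)/def2-TZVP//B3LYP-D3(BJ)/def2-SVP the barrier, counted from the separated molecules, falls by 2.6 kcal/mol; both barriers are in electronic energy in the gas phase. For the second, from B3LYP-D3(BJ)/def2-SVP to ωB97M-V/def2-TZVP//B3LYP-D3(BJ)/def2-SVP the barrier, counted from the separated molecules, rises by 1.9 kcal/mol; both barriers are in electronic energy in the gas phase. For the third, from B3LYP-D3(BJ)/def2-SVP to ωB97X-D/def2-SVP//B3LYP-D3(BJ)/def2-SVP the barrier, counted from the separated molecules, falls by 1.4 kcal/mol; both barriers are in electronic energy in the gas phase. For the fourth, from B3LYP-D3(BJ)/def2-SVP to ωB97X-D/6-311+G(d,p)//B3LYP-D3(BJ)/def2-SVP the barrier, counted from the separated molecules, rises by 2.2 kcal/mol; both barriers are in electronic energy in the gas phase.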